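`FC(F)(F)/[CH:9]=[CH:1]/[CH:2]=[CH2:5].O=C1C=CC(=O)[CH:8]=[C:4]1Cl`

How far does the barrier of this step depend on the level of theory?

Start with the ring of atoms in which the bonds change. At the saddle point, the reacting atoms form a ring of six atoms, running C5, C2, C1, C9, C4, C8 and back to C5, and the shape of the transition state is exo. Four of these carbons come from `[CH2:5]=[CH:2]/[CH:1]=[CH:9]/C(F)(F)F`: C9 carries the trifluoromethyl group, C5 is the methylene end, and C1 and C2 lie between them. The other two come from `O=C1C=CC(=O)[C:4](Cl)=[CH:8]1`: C4 carries the chlorine, and C8 is joined to it by the double bond. Two bonds form, C5-C8 and C9-C4. C2-C1 rises to a double bond. C5-C2, C1-C9 and C8-C4 each drop to a single bond. The product `O=C1C=CC(=O)[C@@:4]2(Cl)[C@@H:8]1[CH2:5][CH:2]=[CH:1][C@@H:9]2C(F)(F)F` keeps the chlorine on C4 and the trifluoromethyl group on C9.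

As drawn, from left to right, this step is a Diels-Alder reaction.

The saddle point and the minima on both sides were optimised at B3LYP-D3(BJ)/def2-SVP in gas phase, and that is the geometry's own level. Every other level named here is a single point on those geometries. Your question now has two parts. What does going to each other level do to the barrier? And what does the barrier come to at each one? The level is B3LYP-D3(BJ)/def2-SVP in the gas phase and the energies are given in electronic energy, unless something else is named; a barrier is counted from the separated molecules.

Take the levels one at a time, beginning with a change of basis set alone. Going from B3LYP-D3(BJ)/def2-SVP to B3LYP-D3(BJ)/6-31G(d)//B3LYP-D3(BJ)/def2-SVP, in electronic energy in the gas phase, moves the barrier, counted from the separated molecules, by 0.1 kcal/mol, which counts as about the same. Now functional and basis set both differ. Going from B3LYP-D3(BJ)/def2-SVP to M06-2X/def2-TZVP//B3LYP-D3(BJ)/def2-SVP, in electronic energy in the gas phase, raises the barrier, counted from the separated molecules, by 7.0 kcal/mol. One level remains, and there too both differ. Going from B3LYP-D3(BJ)/def2-SVP to ωB97M-V/def2-TZVP//B3LYP-D3(BJ)/def2-SVP, in electronic energy in the gas phase, raises the barrier, counted from the separated molecules, by 7.3 kcal/mol.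

What, then, does the barrier come to at each level? In the calculation, with the saddle point and the minima on both sides kept as optimised at B3LYP-D3(BJ)/def2-SVP, the barrier in electronic energy above the separated molecules in the gas phase comes to 12.9 kcal/mol at B3LYP-D3(BJ)/def2-SVP, 12.8 kcal/mol at B3LYP-D3(BJ)/6-31G(d), 19.9 kcal/mol at M06-2X/def2-TZVP and 20.2 kcal/mol at ωB97M-V/def2-TZVP.

One question is left, on the energy between the two sides of the step, the separated reactants and the separated product. Starting from the geometry's own level, the step shows a reaction energy of -41.0 kcal/mol in electronic energy between the separate, relaxed molecules of the two sides at B3LYP-D3(BJ)/def2-SVP in the gas phase. Beside it stands a reaction energy of -38.8 kcal/mol in electronic energy between the separate, relaxed molecules of the two sides at B3LYP-D3(BJ)/6-31G(d)//B3LYP-D3(BJ)/def2-SVP in the gas phase. Next comes a reaction energy of -38.0 kcal/mol in electronic energy between the separate, relaxed molecules of the two sides at M06-2X/def2-TZVP//B3LYP-D3(BJ)/def2-SVP in the gas phase. The remaining level gives a reaction energy of -41.5 kcal/mol in electronic energy between the separate, relaxed molecules of the two sides at ωB97M-V/def2-TZVP//B3LYP-D3(BJ)/def2-SVP in the gas phase.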